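`C[C:7]1=[C:4](F)[CH2:5][C:3](=[O:6])[CH2:2]1>>C[C:7]([C:4](F)=[CH2:5])=[CH2:2].[C-:3]#[O+:6]`

`C[C:7]1=[C:4](c2ncco2)[CH2:5][C:3](=[O:6])[CH2:2]1>>C[C:7]([C:4](c1ncco1)=[CH2:5])=[CH2:2].[C-:3]#[O+:6]`

Each of the two reactions drawn here, read from left to right, is a cheletropic loss of carbon monoxide from a cyclic ketone to a diene.

Both reactions share one skeleton, a five-membered carbocyclic ketone. Its carbonyl carbon C3 carries O6 and is bonded to the methylene carbons C2 and C5. These two are bonded in turn to C7 and C4, the two carbons of the ring double bond, and C7 bears a methyl group in both molecules. The two bonds that break are C5-C3 and C2-C3, the two ring bonds at the carbonyl carbon, and no bond forms between atoms that were unbonded in the ketone. C3 and O6 leave the ring as one unit, and C3-O6 rises to a triple bond. In the four-carbon chain that stays behind, C5-C4 rises to a double bond, C7-C2 rises to a double bond, and C4-C7 drops to a single bond. The two reactions differ in one group, on C4. In the fluoro member it is a fluorine atom; in the oxazol-2-yl member it is an oxazole ring, bonded to C4 through the carbon between its nitrogen and oxygen. C4 carries neither breaking bond and stands next to C5, one end of C5-C3. Each reaction gives carbon monoxide and an open-chain conjugated diene with methylene ends C2 and C5, the methyl group on C7 and the varied group on C4.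

A barrier means, for both members, the height above the reactant at its lowest located minimum; the geometries come from B3LYP-D3(BJ)/def2-SVP for both kinds of energy, the harmonic frequencies from the same level; which barrier is the lower is said only for gaps over 1.0 kcal/mol; the numbers compared are barriers at B3LYP-D3(BJ)/def2-SVP in the gas phase; 298.15 K and 1 atm, ideal gas, are the conditions of the free energies.

The fluoro member comes to a barrier of 54.4 kcal/mol in electronic energy, the oxazol-2-yl member to one of 56.8 kcal/mol; the gap is 2.4 kcal/mol, and the lower barrier is the fluoro member's.

In free energy the barrier is 51.0 kcal/mol for the fluoro member and 54.2 kcal/mol for the oxazol-2-yl member; the gap is 3.2 kcal/mol, and the lower barrier is the fluoro member's.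

The change from electronic energy to free energy moves the fluoro member's barrier by -3.4 kcal/mol and the oxazol-2-yl member's by -2.6 kcal/mol: the gap (the oxazol-2-yl member's barrier less the fluoro member's) goes from +2.4 kcal/mol to +3.2 kcal/mol and so moves by 0.8 kcal/mol.

With 320 pairs of 264 reactions of this class counted, by size, the median move is 3.0 kcal/mol for a barrier and 0.3 kcal/mol for a gap, and eight gaps of ten move by 0.8 kcal/mol or less; counted over the 131 pairs whose gap is called in electronic energy: the same order in free energy in 111, the other order in none, too close to call in 20; this pair is among those counted.

As for a further pair of this class, the gap in free energy is estimated as the gap in electronic energy, plus or minus 0.8 kcal/mol in eight cases of ten; a barrier by itself moves by 3.0 kcal/mol in the median, at least twice as far as a gap (0.3 kcal/mol); the 0.8 kcal/mol comes from the spread of the gaps' moves and says nothing of the error of the harmonic treatment.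

This pair's gap moves by 0.8 kcal/mol, within the allowance of 0.8 kcal/mol; and the order stands: the lower barrier is the fluoro member's in electronic energy and in free energy.

How often such an estimate holds was counted on some computed cases of the class; for further cases it may hold less often.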